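`CC(C)(C)[S@:3](=[O:2])[S:4][CH2:9]c1cc(F)cc(F)c1>>CC(C)(C)[S:3][OH:2].Fc1cc(F)cc([CH:9]=[S:4])c1`

`CCC[CH2:9][S:4][S@:3](C(C)(C)C)=[O:2]>>CCC[CH:9]=[S:4].CC(C)(C)[S:3][OH:2]`

The pair shown is made of two reactions of a single class: each time, from left to right as drawn, a syn elimination of a thiosulfinate over five centres, giving a thiocarbonyl compound and a sulfenic acid.

In the 3,5-difluorophenyl member and the propyl member alike, the left-hand side is one molecule with the same sulfur end: S3 carries a tert-butyl group and a double bond to O2, a single bond joins S3 to S4, and S4 is bonded to C9, which bears H9. Each right-hand side is two molecules. The sulfenic acid, which holds S3, O2 and H9, is the same molecule in both reactions; the thiocarbonyl compound, which holds C9 and S4, is different in each. The bond changes are the same in both members. The H9-O2 bond forms. The H9-C9 bond breaks, and the S4-S3 bond breaks. C9-S4 rises to a double bond, and S3-O2 drops to a single bond. The one group that is changed sits directly on C9, an atom whose bonds change, on both sides of each reaction. In the 3,5-difluorophenyl member it is a ring of six carbons, attached to C9 through one ring carbon, with fluorine on both carbons meta to that attachment. In the propyl member it is an unbranched chain of three carbons, attached to C9 through its end carbon. On the left-hand side this group shares C9 with S4 and H9; on the right-hand side it stands on the carbon of the double bond to S4.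

The reaction energies compared come from the single level B3LYP-D3(BJ)/def2-SVP, for the gas phase; a reaction energy is, for both members, the difference between the separate, relaxed molecules of the two sides, left-hand side subtracted from right-hand side; reactants and products keep the structures optimised at B3LYP-D3(BJ)/def2-SVP, where their harmonic frequencies are computed as well; reaction energies are ranked with their signs, the more negative being the lower, and not ranked at 1.0 kcal/mol or less apart; free energy is meant at 298.15 K, with each molecule as an ideal gas at 1 atm; one molecule ends as two in both reactions: translation and rotation are gained at the cost of vibration, a gain of entropy that the free energy counts and the electronic energy does not. The 3,5-difluorophenyl member has a reaction energy of 15.4 kcal/mol in electronic energy, the propyl member one of 18.3 kcal/mol: a difference of 2.9 kcal/mol, and the 3,5-difluorophenyl member lies lower. In free energy the 3,5-difluorophenyl member shows a reaction energy of 1.3 kcal/mol, the propyl member one of 4.0 kcal/mol; the two differ by 2.7 kcal/mol, with the 3,5-difluorophenyl member the lower. The difference, the propyl member's reaction energy less the 3,5-difluorophenyl member's, is itself a reaction energy: that of a formal exchange, the propyl member's reaction run forwards and the 3,5-difluorophenyl member's run backwards. Between electronic energy and free energy the shifts in reaction energy are -14.1 kcal/mol for the 3,5-difluorophenyl member, -14.3 kcal/mol for the propyl member; the difference was +2.9 kcal/mol and becomes +2.7 kcal/mol: a change of 0.2 kcal/mol. Within the class (82 counted pairs from 64 reactions), one reaction energy shifts by 13.8 kcal/mol and a pair's difference by 0.3 kcal/mol (median sizes); in eight pairs out of ten the difference changes by 0.7 kcal/mol at most; a lower member is named in electronic energy in 65 pairs; in free energy that member stays lower in 63, gives way in none, and the call is too close in 2; the pairs counted for the class include this pair. For a pair of the class that was not counted, the difference in electronic energy is kept as the estimate in free energy, with 0.7 kcal/mol either way covering eight cases out of ten; of the 65 ranked pairs the ranking survives in 63; one reaction energy alone shifts by 13.8 kcal/mol in the median, at least double the 0.3 kcal/mol of a difference; agreement between the two settings is counted; the accuracy of the harmonic treatment is a separate matter. This pair: a change of 0.2 kcal/mol in the difference, within the 0.7 kcal/mol that covers eight pairs in ten; the 3,5-difluorophenyl member stays the lower member, in electronic energy and in free energy.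

How often such an estimate holds was counted on some computed cases of the class; for further cases it may hold less often.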